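The forecaster's first thought on seeing the structures was that the carbonyl partner should be a demanding one. The step as drawn is `C/[CH:7]=[CH:8]\[CH:9]=[CH2:1].Fc1cc(F)cc([CH:2]=[O:4])c1>>C[C@@H:7]1[CH:8]=[CH:9][CH2:1][O:4][C@H:2]1c1cc(F)cc(F)c1`. The step drawn here, read from left to right, is a hetero-Diels-Alder reaction of a diene with a heterodienophile. Partner A is `[CH2:1]=[CH:9]/[CH:8]=[CH:7]\C`, which bears C1, C7, C8 and C9, and partner B is `[O:4]=[CH:2]c1cc(F)cc(F)c1`, which bears C2 and O4.

The drawing alone settles the connectivity. C7 bears the methyl group, C1 is a methylene end, and C2 bears the difluorophenyl ring. Two bonds form, C7-C2 and C1-O4, and they close a six-membered ring that contains O4. C8-C9 rises to a double bond, C7-C8 and C9-C1 each drop to a single bond, and C2-O4 drops to a single bond.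

The forecaster reasoned that the strong carbonyl pi bond and the oxygen terminus should make this addition hard. The two fluorines were expected to help by lowering the acceptor orbital of the carbonyl group. The forecaster argued that the Z geometry of partner A would be a further penalty. The barrier in enthalpy would have to carry all of these demands. For the geometry, the forecaster expected the largest orbital coefficients on C7 and C2 (probably a mistake for the diene, where the usual picture puts the larger HOMO coefficient on C1), so on that premise C7-C2 should be the more advanced bond. The forecaster assumed that the methyl and aryl groups would keep that bond from becoming very short. C1-O4 should remain noticeably longer. The forecaster pictured both bonds partly formed and the transition state roughly midway along the path.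

The calculation locates a saddle point with a single imaginary frequency of 540i cm-1. It is an endo transition state, and its reacting atoms form a ring of six atoms. Distances are the first thing such a structure offers. For the new carbon-carbon bond the optimised geometry has C7-C2 measuring 2.09 Å at the transition state. The forecast of 2.10 Å for C7-C2 proved 0.01 Å too long, which counts as a hit. Across the ring, the carbon-oxygen contact comes in with C1-O4 measuring 1.96 Å. The forecast of 2.25 Å for C1-O4 proved 0.29 Å too long. For comparison, the path ends with C7-C2 measuring 1.54 Å at the product end of the path and C1-O4 measuring 1.42 Å.

How much bonding do these distances carry? By bond order is meant the Wiberg bond order in the IAO basis, by charge the IAO charge, at B3LYP-D3(BJ)/def2-SVP. The bond order of C7-C2 at the transition state, 0.45, and that of C1-O4, 0.42, are about the same. What of the bonds that the drawing rewrites? Within the old diene framework the saddle point has a C8-C9 bond order of 1.48 at the transition state, a C7-C8 bond order of 1.34 and a C9-C1 bond order of 1.40, while the carbonyl side has a C2-O4 bond order of 1.39. How far has each new bond come between the two ends of the path? C7-C2 stands at 45% of its change in bond order, and C1-O4 stands at 44% of its change in bond order. As for the place of the saddle point along the path, the blind forecast that the transition state would be central holds: this is a central transition state. At the transition state, C7-C2 and C1-O4 are about equally far along, and the structure has a synchronicity of 0.98 at the transition state. Along the path C7-C2 and C1-O4 change together, and along the path the bonds change in one stage. In the imaginary mode itself, C7-C2 makes up 53% of the stretching of the two forming bonds in the imaginary mode, and C1-O4 makes up 47% of the stretching of the two forming bonds in the imaginary mode.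

How much charge crosses between the molecules on the way to the saddle point? Partner A has given up 0.23 e of charge at the transition state, and partner B has taken up 0.23 e of charge at the transition state. At the carbonyl carbon the path goes from 0.26 e on C2 at the reactant end of the path to 0.15 e on C2 at the transition state, and at the oxygen from -0.39 e on O4 at the reactant end of the path to -0.44 e on O4 at the transition state. What do the frontier orbitals of the separated molecules offer? Partner A has the HOMO of partner A at -6.3 eV at B3LYP-D3(BJ)/def2-SVP and the LUMO of partner A at -0.8 eV at B3LYP-D3(BJ)/def2-SVP. Partner B has the HOMO of partner B at -7.5 eV at B3LYP-D3(BJ)/def2-SVP and the LUMO of partner B at -2.4 eV at B3LYP-D3(BJ)/def2-SVP. The gap from the HOMO of partner A to the LUMO of partner B at B3LYP-D3(BJ)/def2-SVP, 3.9 eV, is smaller than the gap from the HOMO of partner B to the LUMO of partner A at B3LYP-D3(BJ)/def2-SVP, 6.7 eV.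

The energies remain, and here the level is ωB97M-V/def2-TZVP//B3LYP-D3(BJ)/def2-SVP in the gas phase, energies are told in enthalpy and a barrier is measured from the separated molecules, save where something else is named. What is the overall balance of the step? The calculation arrives at a reaction energy that comes to -22.1 kcal/mol between the separate, relaxed molecules of the two sides, in enthalpy at ωB97M-V/def2-TZVP//B3LYP-D3(BJ)/def2-SVP in the gas phase. What does it cost to bring each molecule into the shape it has at the saddle point? The electronic distortion energy of partner B at B3LYP-D3(BJ)/def2-SVP in the gas phase, 13.3 kcal/mol, is smaller than that of partner A, 34.4 kcal/mol. The contact between the deformed molecules enters the balance as well: the 34.4 kcal/mol of electronic energy to distort partner A, the 13.3 kcal/mol of electronic energy to distort partner B and the electronic interaction energy of -24.5 kcal/mol between them add up to the barrier of 23.2 kcal/mol in electronic energy above the separated molecules at B3LYP-D3(BJ)/def2-SVP in the gas phase. The climb as a whole comes out as a barrier that comes to 28.8 kcal/mol above the separated molecules, in enthalpy at ωB97M-V/def2-TZVP//B3LYP-D3(BJ)/def2-SVP in the gas phase. The blind forecast of 32.0 kcal/mol for the barrier in enthalpy above the separated molecules at ωB97M-V/def2-TZVP//B3LYP-D3(BJ)/def2-SVP in the gas phase proved 3.2 kcal/mol too high.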